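How high is the barrier for this ring closure, and how much does the number depend on the level of theory?

Start with the drawing, `C/[N:7]=[CH:4]/[N-:6][N+:8]#[C:9]c1cccc(Cl)c1>>C[n:7]1[cH:4][n:6][n:8][c:9]1-c1cccc(Cl)c1`, and look at what sits on the reacting atoms. C9 carries the chlorophenyl ring and is triple-bonded to N8, which bears the formal positive charge. N7 carries the methyl group and is double-bonded to C4, a carbon with one hydrogen. C4 is joined to N6, which bears the formal negative charge, and N6 is joined to N8. The chain N7, C4, N6, N8, C9 therefore has C9 and N7 as its ends, and the new bond C9-N7 closes a five-membered ring.

As drawn, from left to right, this step is a ring closure of an N-imidoyl nitrile imine to a 4H-1,2,4-triazole.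

The saddle point and the minima on both sides were optimised at B3LYP-D3(BJ)/def2-SVP, and each other level is a single point on those geometries. What does each level give for the barrier? And how large is the shift from the value at the geometry's own level?

The setting, unless another is named: electronic energy, B3LYP-D3(BJ)/def2-SVP, the gas phase, with a barrier measured from the reactant at its lowest located minimum. The calculation starts from a barrier that comes to 5.8 kcal/mol in electronic energy above the reactant at its lowest located minimum at B3LYP-D3(BJ)/def2-SVP in the gas phase. The first single point yields a barrier that comes to 6.3 kcal/mol in electronic energy above the reactant at its lowest located minimum at M06-2X/6-311+G(d,p)//B3LYP-D3(BJ)/def2-SVP in the gas phase. The same functional with another basis set yields a barrier that comes to 7.0 kcal/mol in electronic energy above the reactant at its lowest located minimum at M06-2X/def2-TZVP//B3LYP-D3(BJ)/def2-SVP in the gas phase. Of the two remaining levels, one carries a barrier that comes to 4.6 kcal/mol in electronic energy above the reactant at its lowest located minimum at ωB97M-V/def2-TZVP//B3LYP-D3(BJ)/def2-SVP in the gas phase. The other carries a barrier that comes to 5.3 kcal/mol in electronic energy above the reactant at its lowest located minimum at ωB97X-D/6-311+G(d,p)//B3LYP-D3(BJ)/def2-SVP in the gas phase.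

Now the product, with its ring closed. The geometry's own level assigns the step a -52.7 kcal/mol reaction energy in electronic energy between the reactant and the product, each at its lowest located minimum at B3LYP-D3(BJ)/def2-SVP in the gas phase. The first single point assigns it a -58.9 kcal/mol reaction energy in electronic energy between the reactant and the product, each at its lowest located minimum at M06-2X/6-311+G(d,p)//B3LYP-D3(BJ)/def2-SVP in the gas phase. With the other basis set, the step has a -57.5 kcal/mol reaction energy in electronic energy between the reactant and the product, each at its lowest located minimum at M06-2X/def2-TZVP//B3LYP-D3(BJ)/def2-SVP in the gas phase. The next functional gives it a -61.3 kcal/mol reaction energy in electronic energy between the reactant and the product, each at its lowest located minimum at ωB97M-V/def2-TZVP//B3LYP-D3(BJ)/def2-SVP in the gas phase. The final level gives it a -60.0 kcal/mol reaction energy in electronic energy between the reactant and the product, each at its lowest located minimum at ωB97X-D/6-311+G(d,p)//B3LYP-D3(BJ)/def2-SVP in the gas phase.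

That leaves the shifts of the barrier, taken in the same order. For the first of the single points, going from B3LYP-D3(BJ)/def2-SVP to M06-2X/6-311+G(d,p)//B3LYP-D3(BJ)/def2-SVP, in electronic energy in the gas phase, moves the barrier, counted from the reactant at its lowest located minimum, by 0.5 kcal/mol: the two values count as about the same. With the other basis set, going from B3LYP-D3(BJ)/def2-SVP to M06-2X/def2-TZVP//B3LYP-D3(BJ)/def2-SVP, in electronic energy in the gas phase, raises the barrier, counted from the reactant at its lowest located minimum, by 1.2 kcal/mol. Turning to the next functional, going from B3LYP-D3(BJ)/def2-SVP to ωB97M-V/def2-TZVP//B3LYP-D3(BJ)/def2-SVP, in electronic energy in the gas phase, lowers the barrier, counted from the reactant at its lowest located minimum, by 1.2 kcal/mol. Finally, going from B3LYP-D3(BJ)/def2-SVP to ωB97X-D/6-311+G(d,p)//B3LYP-D3(BJ)/def2-SVP, in electronic energy in the gas phase, moves the barrier, counted from the reactant at its lowest located minimum, by 0.5 kcal/mol: the two values count as about the same.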